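The bonds that have to be made in `CCO/[C:4](=[CH:9]\CCC[CH:5]=[CH2:8])[CH:2]=[CH2:6]>>CCO[C:4]1=[CH:2][CH2:6][CH2:8][C@H:5]2CCC[C@@H:9]21` are C9-C5 and C6-C8, both between carbon atoms. C4-C2 rises to a double bond. C9-C4 drops to a single bond, C2-C6 drops to a single bond, and C5-C8 drops to a single bond. Three methylene groups link C9 to C5, and the ethoxy group stands on C4. The drawn product carries a six-membered ring fused to a five-membered ring, with the ethoxy group on a carbon atom of the remaining double bond. As drawn, from left to right, this step is an intramolecular Diels-Alder reaction.

The saddle point and the minima on both sides were optimised at B3LYP-D3(BJ)/def2-SVP, and at the saddle point the ring fusion is trans. Every other level is a single point on those structures. How high is the barrier at the level of the optimisation? What does each single point give for this same saddle point, and what for the energy of the whole step? How far does each barrier stand from the value at the level of the optimisation? The level is B3LYP-D3(BJ)/def2-SVP in the gas phase, the energies are given in electronic energy and a barrier is counted from the reactant at its lowest located minimum, unless something else is named.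

The starting value for this step is a 23.9 kcal/mol barrier in electronic energy above the reactant at its lowest located minimum at B3LYP-D3(BJ)/def2-SVP in the gas phase. The first single point gives a 29.2 kcal/mol barrier in electronic energy above the reactant at its lowest located minimum at B3LYP/def2-SVP//B3LYP-D3(BJ)/def2-SVP in the gas phase. A change of basis set brings a 24.1 kcal/mol barrier in electronic energy above the reactant at its lowest located minimum at B3LYP-D3(BJ)/6-31G(d)//B3LYP-D3(BJ)/def2-SVP in the gas phase. Next comes a 23.4 kcal/mol barrier in electronic energy above the reactant at its lowest located minimum at PBE0-D3(BJ)/def2-TZVP//B3LYP-D3(BJ)/def2-SVP in the gas phase. A further single point yields a 30.1 kcal/mol barrier in electronic energy above the reactant at its lowest located minimum at ωB97X-D/6-311+G(d,p)//B3LYP-D3(BJ)/def2-SVP in the gas phase. The remaining one yields a 30.7 kcal/mol barrier in electronic energy above the reactant at its lowest located minimum at ωB97X-D/def2-TZVP//B3LYP-D3(BJ)/def2-SVP in the gas phase.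

Now the energy of the whole step, with the levels in the same order. The starting value here is a reaction energy of -36.5 kcal/mol in electronic energy between the reactant and the product, each at its lowest located minimum at B3LYP-D3(BJ)/def2-SVP in the gas phase. The first two single points give a reaction energy of -33.6 kcal/mol in electronic energy between the reactant and the product, each at its lowest located minimum at B3LYP/def2-SVP//B3LYP-D3(BJ)/def2-SVP in the gas phase and a reaction energy of -36.3 kcal/mol in electronic energy between the reactant and the product, each at its lowest located minimum at B3LYP-D3(BJ)/6-31G(d)//B3LYP-D3(BJ)/def2-SVP in the gas phase. The third brings a reaction energy of -42.7 kcal/mol in electronic energy between the reactant and the product, each at its lowest located minimum at PBE0-D3(BJ)/def2-TZVP//B3LYP-D3(BJ)/def2-SVP in the gas phase. The last two give a reaction energy of -39.3 kcal/mol in electronic energy between the reactant and the product, each at its lowest located minimum at ωB97X-D/6-311+G(d,p)//B3LYP-D3(BJ)/def2-SVP in the gas phase and a reaction energy of -38.6 kcal/mol in electronic energy between the reactant and the product, each at its lowest located minimum at ωB97X-D/def2-TZVP//B3LYP-D3(BJ)/def2-SVP in the gas phase.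

The shifts of the barrier come in that order too. In electronic energy in the gas phase, the change from B3LYP-D3(BJ)/def2-SVP to B3LYP/def2-SVP//B3LYP-D3(BJ)/def2-SVP raises the barrier, counted from the reactant at its lowest located minimum, by 5.3 kcal/mol. Next, in electronic energy in the gas phase, the change from B3LYP-D3(BJ)/def2-SVP to B3LYP-D3(BJ)/6-31G(d)//B3LYP-D3(BJ)/def2-SVP moves the barrier, counted from the reactant at its lowest located minimum, by 0.2 kcal/mol: the two values count as about the same. For the third single point, in electronic energy in the gas phase, the change from B3LYP-D3(BJ)/def2-SVP to PBE0-D3(BJ)/def2-TZVP//B3LYP-D3(BJ)/def2-SVP moves the barrier, counted from the reactant at its lowest located minimum, by 0.5 kcal/mol: the two values count as about the same. For the fourth, in electronic energy in the gas phase, the change from B3LYP-D3(BJ)/def2-SVP to ωB97X-D/6-311+G(d,p)//B3LYP-D3(BJ)/def2-SVP raises the barrier, counted from the reactant at its lowest located minimum, by 6.2 kcal/mol. For the fifth, in electronic energy in the gas phase, the change from B3LYP-D3(BJ)/def2-SVP to ωB97X-D/def2-TZVP//B3LYP-D3(BJ)/def2-SVP raises the barrier, counted from the reactant at its lowest located minimum, by 6.8 kcal/mol.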